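What changes, bond by bond, in the step `CC[C:6](=[O:3])[CH2:4][B:2](C)C>>CC[C:6]([O:3][B:2](C)C)=[CH2:4]`, and how far apart do two kinds of calculation place its barrier?

The carbonyl carbon C6 carries an ethyl group, the carbonyl oxygen O3 and the methylene carbon C4. C4 carries two hydrogens and the boron atom B2, and B2 carries two methyl groups. The step drawn here, read from left to right, is a 1,3-shift of boron from carbon to oxygen in an alpha-boryl ketone.

In the reactant `CC[C:6](=[O:3])[CH2:4][B:2](C)C`, B2 is bonded to three carbon atoms and to no oxygen atom, and O3 is bonded to C6 alone, by a double bond. The reacting atoms form a chain that runs from O3 through C6 and C4 to B2. No atom in the drawing carries a formal charge, on either side of the arrow. Reactant and product are isomers: the same atoms appear on both sides, and one bond forms and one breaks.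

The new bond B2-O3 joins the two ends of that chain. B2-C4 breaks, and B2 then bears O3 and its two methyl groups. C4-C6 rises to a double bond, and C4 stands as a terminal methylene carbon with its two hydrogens. C6-O3 drops to a single bond, and O3 now links C6 to B2. The product is `[CH2:4]=[C:6](CC)[O:3][B:2](C)C`, in which C6 bears O3, the ethyl group and the double bond to C4. No hydrogen changes its place, and the ethyl group and both methyl groups stay on the atoms that carried them in the reactant.

Gas phase, electronic energies, barriers from the reactant at its lowest located minimum; the geometries come from B3LYP-D3(BJ)/def2-SVP. At B3LYP-D3(BJ)/def2-SVP this step's barrier is 10.8 kcal/mol, at ωB97M-V/def2-TZVP 9.1 kcal/mol: a move by -1.7 kcal/mol. For that change the class's median is -1.8 kcal/mol over 59 steps computed alike; eight of ten lie between -2.7 kcal/mol and -0.8 kcal/mol; this step lies inside that span. Add the class's median to a barrier at B3LYP-D3(BJ)/def2-SVP: in eight of ten or more of these steps the sum lay within 1.0 kcal/mol of the barrier at ωB97M-V/def2-TZVP; on a next step of the class allow for as much. On this step itself 10.8 kcal/mol with the median added gives 9.0 kcal/mol, 0.1 kcal/mol from the 9.1 kcal/mol at ωB97M-V/def2-TZVP: within that allowance; taken as it is, the barrier at B3LYP-D3(BJ)/def2-SVP misses that at ωB97M-V/def2-TZVP by 1.7 kcal/mol; this step is one of the 59 steps counted.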